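`C[CH:9](O[C:5](N)=[O:2])[C:8](N)=O`

A methyl group, a hydrogen and a carbamate oxygen sit on C9, and its fourth neighbour is C8, the carbon of a primary amide: `C[CH:9](O[C:5](N)=[O:2])[C:8](N)=O>>C[CH:9]1O[C:5]1(N)[O:2][C:8](N)=O`. The class of this step gathers steps that start from one molecule, drawn from two public data sets and recomputed at one level, in each of which, as here, a carbon-carbon bond forms, a carbon-oxygen bond forms, a carbon-carbon bond breaks and a carbon-oxygen double bond becomes a single bond. Of a structure only the changing bonds, and which of them have an atom in common, decide on membership; 10 non-hydrogen atoms is the largest member's size.

What is the reactant? It is one open-chain molecule with two carbonyl groups. C5 is the carbamate carbon: it carries an amino group, the double bond to O2, and the oxygen that ties it to C9. C8 carries its own amino group and its own carbonyl oxygen.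

Which bonds change? C9-C5 forms, between two carbons that stand on either side of the carbamate oxygen in the reactant. C8-O2 forms. C9-C8 breaks. C5-O2 drops to a single bond. At the saddle point the reacting atoms C9, C5, O2 and C8 form a ring of four atoms.

What is new in the product? The product `C[CH:9]1O[C:5]1(N)[O:2][C:8](N)=O` holds a three-membered ring of C9, C5 and the former carbamate oxygen. C5 now bears O2 by a single bond as well, and C8, no longer bonded to C9, is bonded to O2 as the carbon of a new carbamate group.

Both barriers count from the minimum at the reactant end of the path, at B3LYP-D3(BJ)/def2-SVP in the gas phase, with geometries and harmonic frequencies of that level; in this class one molecule passes through the saddle point. At absolute zero the vibrations still hold energy, the zero-point energy; its change up to the saddle point corrects the electronic barrier. With zero-point energy the barrier of this step reads 89.7 kcal/mol, in electronic energy 92.7 kcal/mol: they differ by the correction, -3.0 kcal/mol. 118 of this class's steps give a median correction of -2.3 kcal/mol; their middle four fifths span -3.8 kcal/mol to -1.5 kcal/mol; the step told here lies inside that range. Taking 2.3 kcal/mol off the electronic barrier of each of these steps gave the one with zero-point energy to within 1.5 kcal/mol in at least four cases in five: the margin to keep. Checked on this step itself: 90.4 kcal/mol from the rule, 89.7 kcal/mol from the calculation, a distance of 0.7 kcal/mol, inside the margin.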